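`N#C[C:6]([CH:2]=[CH2:8])=[CH2:3].C[C:4](C1CC1)=[S:9]>>C[C@@:4]1(C2CC2)[CH2:3][C:6](C#N)=[CH:2][CH2:8][S:9]1`

`N#C[C:6]([CH:2]=[CH2:8])=[CH2:3].C[C:4](c1ccccc1)=[S:9]>>C[C@:4]1(c2ccccc2)[CH2:3][C:6](C#N)=[CH:2][CH2:8][S:9]1`

Each of the two reactions drawn here, read from left to right, is a hetero-Diels-Alder reaction of a diene with a thiocarbonyl compound.

One group differs between the two structures: the cyclopropyl member has a cyclopropyl ring on C4 of the thioketone, and the phenyl member has a phenyl ring on that same carbon. Everything else is shared. The diene is a chain of four carbons, running C3, C6, C2, C8, with double bonds C3-C6 and C2-C8 and a cyano group on C6. Each thioketone has a carbon-sulfur double bond, C4-S9, and C4 also carries a methyl group. Two new bonds form in each reaction: C3-C4 joins one end of the diene to the thioketone carbon, and C8-S9 joins the other end of the diene to sulfur. No bond breaks as drawn. C4-S9 drops to a single bond, as do C3-C6 and C2-C8, and C6-C2 rises to a double bond. The changed group is bonded directly to C4, an atom that gains a bond in the reaction. Each product is a ring of six atoms: S9, C4, C3, C6, C2, C8. The cyano group stays on C6, which now has its ring double bond to C2. C3 and C8 are ring methylene carbons. C4 holds the methyl group and the cyclopropyl or phenyl ring, and it is a stereocentre in the product as drawn.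

The barriers are given in electronic energy, in the gas phase; either member's barrier starts from the separated molecules; the geometries come from B3LYP-D3(BJ)/def2-SVP for both levels; gaps of 1.0 kcal/mol or less are left uncalled.

At M06-2X/def2-TZVP, the cyclopropyl member has a barrier of 13.7 kcal/mol and the phenyl member one of 12.3 kcal/mol, a gap of 1.4 kcal/mol with the phenyl member as the lower.

For the cyclopropyl member the barrier at ωB97M-V/def2-TZVP is 14.6 kcal/mol, for the phenyl member it is 12.9 kcal/mol: the two lie 1.7 kcal/mol apart, and the phenyl member has the lower barrier.

The cyclopropyl member's barrier moves by +0.9 kcal/mol from M06-2X/def2-TZVP to ωB97M-V/def2-TZVP, the phenyl member's by +0.6 kcal/mol; the gap between the two, counted as the phenyl member's barrier less the cyclopropyl member's, changes from -1.4 kcal/mol to -1.7 kcal/mol, by 0.3 kcal/mol.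

Among 99 counted pairs that 135 reactions of the class form, the sizes of the moves have these medians: 0.7 kcal/mol for a barrier, 0.2 kcal/mol for a gap; for eight of ten gaps the move is 0.3 kcal/mol or less; 68 of the pairs have a gap that is called at M06-2X/def2-TZVP: at ωB97M-V/def2-TZVP the order is kept in 63 of these, turned round in none and too close to call in 5; this pair is among those counted.

With a further pair of the class in view, the gap at M06-2X/def2-TZVP stands for the gap at ωB97M-V/def2-TZVP, give or take 0.3 kcal/mol in eight cases of ten; the barriers themselves move at least twice as far: 0.7 kcal/mol in the median against 0.2 kcal/mol; these numbers leave aside how near either level comes to the truth.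

For this pair the gap's move is 0.3 kcal/mol: within the 0.3 kcal/mol that covers eight cases of ten; and the order stands: the lower barrier is the phenyl member's at M06-2X/def2-TZVP and at ωB97M-V/def2-TZVP.

How often such an estimate holds was counted on some computed cases of the class; for further cases it may hold less often.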